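`C[C:10](=[O:9])[OH:5].[CH2:11]=[CH:1][CH:4]=[CH2:3]`

Start with the ring. At the saddle point the reacting atoms form a ring of eight: H5, O5, C10, O9, C3, C4, C1 and C11. You can trace it yourself from the two molecules, the acid `C[C:10](=[O:9])[OH:5]` and the butadiene `[CH2:11]=[CH:1][CH:4]=[CH2:3]`.

What has to happen around that ring? Read it off the product, `C[C:10]([O:9][CH2:3]/[CH:4]=[CH:1]/[CH3:11])=[O:5]`. O5-H5 breaks, and H5-C11 forms at one methylene end of the carbon chain. At the other end, O9-C3 forms. Inside the acid the two oxygens swap roles: C10-O9 drops to a single bond, and C10-O5 rises to a double bond. In the chain, C1-C11 drops to a single bond, C4-C3 drops to a single bond, and C4-C1 rises to a double bond. So the acid adds across the two ends of the chain, and one double bond remains in the middle.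

Where do the structures come from? The saddle point and the minima on both sides were optimised at B3LYP-D3(BJ)/def2-SVP; the other two levels are single points on those structures.

Now the open questions. How high is the barrier? And by how much does the number move when you change the level? A word on conventions: unless something else is named, an energy here is an electronic energy at B3LYP-D3(BJ)/def2-SVP in the gas phase, and a barrier is counted from the separated molecules.

Take the shifts before anything else. The calculation gives that going from B3LYP-D3(BJ)/def2-SVP to M06-2X/def2-TZVP//B3LYP-D3(BJ)/def2-SVP, in electronic energy in the gas phase, raises the barrier, counted from the separated molecules, by 10.1 kcal/mol. For the third level it gives that going from B3LYP-D3(BJ)/def2-SVP to ωB97M-V/def2-TZVP//B3LYP-D3(BJ)/def2-SVP, in electronic energy in the gas phase, raises the barrier, counted from the separated molecules, by 8.5 kcal/mol.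

And the barriers themselves, in the same order of levels? The calculation gives that, keeping the structures of the saddle point and of the minima on both sides as B3LYP-D3(BJ)/def2-SVP gave them, the barrier in electronic energy above the separated molecules in the gas phase is 32.3 kcal/mol at B3LYP-D3(BJ)/def2-SVP, 42.4 kcal/mol at M06-2X/def2-TZVP and 40.8 kcal/mol at ωB97M-V/def2-TZVP.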